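A trifluoromethyl group and an oxazole ring sit next to the reacting atoms of the step `O=[C:10]1[C@H:1]2[CH:2]=[C:5](C(F)(F)F)[C@@H:11]([O:4]1)[C:9](c1ncco1)=[CH:7]2>>O=[C:10]=[O:4].FC(F)(F)[c:5]1[cH:2][cH:1][cH:7][c:9](-c2ncco2)[cH:11]1`. The step drawn here, read from left to right, is a retro-Diels-Alder loss of carbon dioxide from the bicyclic adduct of a 2-pyrone and an alkyne.

Where do these two groups stand? In the reactant `O=[C:10]1[O:4][C@H:11]2[C:9](c3ncco3)=[CH:7][C@@H:1]1[CH:2]=[C:5]2C(F)(F)F`, the trifluoromethyl group stands on C5, which is bonded to the bridgehead carbon C11. The oxazole ring, joined through the carbon between its nitrogen and its oxygen, stands on C9, which is also bonded to C11. C2 and C7 each bear one hydrogen.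

What joins the bridgeheads C1 and C11? Three bridges of two atoms each join them: the alkene C2-C5, the alkene C7-C9 and a lactone unit. In that unit C10 bears the carbonyl oxygen and is bonded to C1, and O4 is bonded to C11. Any two of the bridges, with C1 and C11, make up a six-membered ring. Each bridgehead bears one hydrogen.

Which bonds break? C1-C10 breaks at one bridgehead and C11-O4 breaks at the other.

What becomes of the lactone bridge? O4-C10 rises to a double bond, and C10 now bears two doubly bonded oxygens in carbon dioxide, `O=C=O`.

What is new in the other product, `FC(F)(F)[c:5]1[cH:2][cH:1][cH:7][c:9](-c2ncco2)[cH:11]1`? It has a benzene ring made of C1, C2, C5, C11, C9 and C7. C1-C2, C1-C7, C5-C11 and C11-C9 gain double-bond character, and C2-C5 and C7-C9 lose part of theirs. C1 and C11 are now ring carbons that each bear one hydrogen, and the two groups stand meta to each other across C11.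

Geometries from B3LYP-D3(BJ)/def2-SVP; on them electronic energies in the gas phase, barriers from the reactant at its lowest located minimum. This step's barrier is 16.9 kcal/mol at B3LYP-D3(BJ)/def2-SVP and 21.3 kcal/mol at ωB97M-V/def2-TZVP: it moves by +4.4 kcal/mol. Its class, 357 steps computed alike, has a median of +4.8 kcal/mol for that change, with eight of ten from +4.3 kcal/mol to +5.3 kcal/mol: this step lies inside that span. For a next step of this class computed alike: add the class's median to the barrier at B3LYP-D3(BJ)/def2-SVP and allow for 0.5 kcal/mol: in eight of ten or more of these steps the sum lay that near the barrier at ωB97M-V/def2-TZVP. With nothing added this step's barriers at B3LYP-D3(BJ)/def2-SVP and at ωB97M-V/def2-TZVP lie 4.4 kcal/mol apart; the sum with the median, 21.7 kcal/mol, is 0.4 kcal/mol off, within the allowance. This step is itself among the 357 steps counted.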